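Start with what the forecaster could see, and what it could not. It had the structures, the bonds that change, the level, the medium and the question, and it had no number of the calculation. Sit where it sat and take the step as drawn: `C[N:8]([CH2:6][CH:5]=[CH2:7])[C:2](c1ccc(C#N)cc1)=[CH2:3]>>C/[N:8]=[C:2](/c1ccc(C#N)cc1)[CH2:3][CH2:7][CH:5]=[CH2:6]`.

As drawn, from left to right, this step is a Claisen-type [3,3]-sigmatropic rearrangement of an allyl vinyl or allyl aryl ether, sulfide or amine.

What can you read off the drawing? N8 carries a methyl group, the chain that begins at C6, and C2. C2 carries the ring with the cyano group, and a double bond ties it to the methylene end C3. Along the chain, C6 is joined to C5, and a double bond ties C5 to C7. Which bonds must change? C3-C7 forms and N8-C6 breaks. Meanwhile C2-N8 rises to a double bond and C6-C5 rises to a double bond. C3-C2 drops to a single bond and C5-C7 drops to a single bond. Follow the atoms round: C3 to C2, C2 to N8, N8 to C6, C6 to C5, C5 to C7, and the new bond from C7 back to C3. That makes six atoms in all.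

What would someone make of this with only the drawing in hand? The forecaster reasoned that the step should run strongly downhill, since a weak carbon-nitrogen single bond would be traded for a carbon-carbon single bond and a carbon-nitrogen double bond, a tally that mistakenly leaves out the loss of the C3-C2 double bond. The forecaster thought that this push would lower the barrier and shift the transition state toward the reactant side. It also expected the nitrogen lone pair and the aryl group on C2 to stabilise a developing charge separation. The forecaster argued that the cyano group would further stabilise negative character at C2 and C3. The forecaster concluded that the barrier would come down on both counts. And the geometry? The forecaster expected N8-C6 to be stretched only moderately and C3-C7 to remain long. The forecaster pictured a transition state that would lie early on the path.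

Now turn to the calculation. What follows is free energy (low modes after Grimme, 1 atm) at ωB97M-V/def2-TZVP on geometries from B3LYP-D3(BJ)/def2-SVP in the gas phase, with each barrier counted from the minimum at the reactant end of the path, wherever nothing else is named. How high is the climb? One set of structures, the saddle point and the minima on both sides as optimised at B3LYP-D3(BJ)/def2-SVP, gives a barrier in free energy (low modes after Grimme, 1 atm) above the minimum at the reactant end of the path in the gas phase of 32.0 kcal/mol at B3LYP-D3(BJ)/def2-SVP, 31.7 kcal/mol at B3LYP-D3(BJ)/def2-TZVP, 33.3 kcal/mol at PBE0-D3(BJ)/def2-SVP, 37.7 kcal/mol at ωB97X-D/def2-TZVP and 36.6 kcal/mol at ωB97M-V/def2-TZVP. The blind forecast of 27.0 kcal/mol for the barrier in free energy (low modes after Grimme, 1 atm) above the minimum at the reactant end of the path at ωB97M-V/def2-TZVP//B3LYP-D3(BJ)/def2-SVP in the gas phase turned out 9.6 kcal/mol too low. For the step as a whole, the calculation reports a -7.2 kcal/mol reaction energy between the minima at the two ends of the path, in free energy (low modes after Grimme, 1 atm) at ωB97M-V/def2-TZVP//B3LYP-D3(BJ)/def2-SVP in the gas phase. Does a surrounding medium move the climb? The barrier, counted from the reactant at its lowest located minimum, moves by 0.9 kcal/mol on the way from the gas phase into the SMD (solvation model based on density) continuum model of acetonitrile, at B3LYP-D3(BJ)/def2-SVP, in electronic energy: the two values count as about the same. With the other solvent, the barrier, counted from the reactant at its lowest located minimum, moves by 0.4 kcal/mol on the way from the gas phase into the SMD (solvation model based on density) continuum model of toluene, at B3LYP-D3(BJ)/def2-SVP, in electronic energy: the two values count as about the same.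

Next, look at the saddle point itself. The reacting atoms form a ring of six atoms in a chair, lying roughly as in the chair form of cyclohexane and unlike its boat form. How do the bonds change along the path? Along the path the bonds change in one stage.

Where does the forming bond end up? The calculation has C3-C7 at 1.55 Å at the product end of the path, and it has C3-C7 at 2.11 Å at the transition state. The forecast of 2.25 Å for C3-C7 turned out 0.14 Å too long, which counts as a hit. And the breaking bond? The optimised structures give N8-C6 at 1.47 Å at the reactant end of the path and N8-C6 at 1.94 Å at the transition state. The forecast of 1.98 Å for N8-C6 turned out 0.04 Å too long, which counts as a hit.

How far have the bonds come? For that question, the charges are IAO charges and the bond orders are of Wiberg's kind, in the IAO basis, at B3LYP-D3(BJ)/def2-SVP. The two bonds that form and break carry a C3-C7 bond order of 0.46 at the transition state and an N8-C6 bond order of 0.50. At the C2 corner of the ring stand a C2-N8 bond order of 1.36 and a C3-C2 bond order of 1.38. At the C5 corner stand a C6-C5 bond order of 1.39 and a C5-C7 bond order of 1.45. Put these on a scale from reactant to product: C3-C7 has covered 47% of the way to its product bond order, and N8-C6 has covered 48% of the way to its product bond order. N8-C6 and C3-C7 are about equally far along at the transition state. On average the two forming and breaking bonds stand at 48% of their change in bond order at the transition state. As to where the saddle point lies on the path, the blind forecast that the transition state would be early does not hold: the transition state is central.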